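`CS(=O)(=O)[N:6]=[N+:1]=[N-:7].CN(C)/[CH:3]=[CH:2]/C=O`

The ring in which the bonds change has five atoms: N6, N1 and N7 from the azide, C3 and C2 from the alkene. Here is the step as drawn: `CS(=O)(=O)[N:6]=[N+:1]=[N-:7].CN(C)/[CH:3]=[CH:2]/C=O>>CN(C)[C@H:3]1[N:6](S(C)(=O)=O)[N:1]=[N:7][C@@H:2]1C=O`. The step drawn here, read from left to right, is a 1,3-dipolar cycloaddition of an azide to an alkene.

In the azide N6 carries the methylsulfonyl group, N1 is the central nitrogen with the formal plus charge, and N7 is the terminal nitrogen with the formal minus charge. In the alkene C3 carries the dimethylamino group and C2 carries the aldehyde group, and each of the two carbons also holds one hydrogen. Two bonds form, N6-C3 and N7-C2, and these two close the ring. C3-C2 drops to a single bond, and N6-N1 drops to a single bond as well. N6 keeps its methylsulfonyl group and C3 keeps its dimethylamino group, so those two substituted atoms end up neighbours in the ring. C2 keeps the aldehyde group and is bonded to N7 in the drawn product. The transition state is s-cis: the oxygen of the non-reacting carbonyl group on C2 is on the same side of its bond to C2 as the double bond C3-C2.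

Now the conventions for these notes. The level is B3LYP-D3(BJ)/def2-SVP in the gas phase, the energies are given in electronic energy and a barrier is counted from the complex of the two partners, unless something else is named. Charges are IAO charges and bond orders are Wiberg bond orders in the IAO basis.

The atoms to watch are the pair N6, C3 and the pair N7, C2: at 1% of the stretch of the path in which the bonds change, the electronic energy at B3LYP-D3(BJ)/def2-SVP in the gas phase is 9.9 kcal/mol above the complex of the two partners, with N6-C3 at 2.69 Å (bond order 0.03), N7-C2 at 2.58 Å (0.06).

Where does the top of the path lie? The transition state is reached at 36% of the stretch of the path in which the bonds change. How high is it? The climb comes out as a 15.9 kcal/mol barrier in electronic energy above the complex of the two partners at B3LYP-D3(BJ)/def2-SVP in the gas phase. Beside it stands a 20.3 kcal/mol barrier in electronic energy above the complex of the two partners at ωB97M-V/def2-TZVP//B3LYP-D3(BJ)/def2-SVP in the gas phase.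

Is that transition state early or late? Early or late is judged here by the bond orders: on average the two forming bonds have come 33% of their way at the transition state (early under 40%, late over 60%), which makes it early; the place on the way, in per cent of the stretch, is a second measure.

Which of the two new bonds has come further there? At the transition state, N7-C2 is further along than N6-C3.

Do N6-C3 and N7-C2 change together or one after the other? Along the path N6-C3 lags behind N7-C2.

And how far along the stretch does each reach its midway mark? N7-C2 has made half of its change by 37% of the stretch of the path in which the bonds change, and N6-C3 has made half of its change by 72% of that stretch. Along the path the bonds change in one stage.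

Then N6 and C3 once more, with N7 and C2 beside them: at 99% of the stretch of the path in which the bonds change, the electronic energy at B3LYP-D3(BJ)/def2-SVP in the gas phase is 0.1 kcal/mol below the complex of the two partners, with N6-C3 at 1.62 Å (bond order 0.78), N7-C2 at 1.49 Å (0.97).

From the point at 99% of that stretch the energy has 4.4 kcal/mol yet to fall to the minimum at the product end of the path. The calculation gives a reaction energy of -4.5 kcal/mol in electronic energy between the minima at the two ends of the path at B3LYP-D3(BJ)/def2-SVP in the gas phase.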